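Notes for later. Start at the reactant end of the path, before any bond has started to change, with the reaction as drawn: `C/[N+:3]([CH2-:4])=[CH:5]/C#N.C/[CH:9]=[CH:7]/C=O>>C[N:3]1[CH2:4][C@@H:7](C=O)[C@H:9](C)[C@@H:5]1C#N`. The step drawn here, read from left to right, is a 1,3-dipolar cycloaddition of an azomethine ylide to an alkene.

The ylide is `[CH2-:4]/[N+:3](C)=[CH:5]\C#N`. Its three reacting atoms run in a row: C4, N3, C5. N3 carries the formal positive charge and a methyl group, and the drawing has it double-bonded to C5. C4 is a methylene end with the formal negative charge and two hydrogens on it. C5 carries one hydrogen and a cyano group. Across the double bond, the cyano group stands trans to the methyl group on N3. So one end of the ylide has only hydrogens, and the other has the cyano group.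

The alkene is `C/[CH:9]=[CH:7]/C=O`. Its reacting atoms are C9 and C7, joined by the double bond. C9 carries one hydrogen and a methyl group. C7 carries one hydrogen and the aldehyde group, whose carbon is bonded straight to C7. The methyl and aldehyde groups stand trans across the double bond. So each alkene carbon has its own substituent.

Now the bonds. C5-C9 forms, joining the carbon with the cyano group to the carbon with the methyl group. C4-C7 forms, joining the methylene end to the carbon with the aldehyde group. C9-C7 drops to a single bond, and so does N3-C5. The cyano and aldehyde groups stay as drawn, and neither is among the bonds that change.

The product is `C[C@H:9]1[C@H:7](C=O)[CH2:4][N:3](C)[C@H:5]1C#N`, a neutral five-membered ring with one nitrogen in it. Walking round the ring from the nitrogen: N3, C4, C7, C9, C5, and back to N3. N3 keeps its methyl group, and the formal charges on N3 and C4 are gone. C4 stays a methylene, now between N3 and C7. C7 keeps the aldehyde group, C9 the methyl group and C5 the cyano group. These last three carbons are neighbours in the ring, and each is a stereocentre as drawn.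

The saddle point on this path has the endo shape, with the aldehyde's carbonyl group s-cis to the reacting C9-C7 double bond.

How far a bond has come means the share that it has made of its change in Wiberg bond order between the path's two ends; energies are electronic, at B3LYP-D3(BJ)/def2-SVP, in the gas phase, counted from the complex of the two partners. 3.9 kcal/mol up to the saddle point, -37.8 kcal/mol from end to end of the path. The saddle point has C5-C9 at 2.27 Å (bond order 0.34) and C4-C7 at 2.53 Å (bond order 0.20). On the mean the two forming bonds have come 26% of their way at the saddle point; the 258 steps of its class computed alike show a median of 27%, eight of ten between 20% and 30%: this step lies inside that span. Halved at the median of their reaction energies, -43.0 kcal/mol, these steps show a median of 26% at the saddle points of the more downhill half and of 27% in the other half: within a point of each other: in this class the two halves do not part; this step is of the less downhill half. Three classes computed alike, in the order of their median reaction energies, each with that median and with the median of how far the bonds have come at its saddle points: this step's class, 258 steps: -43.0 kcal/mol, 27%; a transfer of two hydrogens from an amine borane to a carbonyl group, 97 steps: -15.3 kcal/mol, 38%; a loss of carbon dioxide from a 1,3,4-oxathiazol-2-one to a nitrile sulfide, 44 steps: +8.6 kcal/mol, 62%. A next step of this step's class has 7 points to allow for around the class's median: eight of ten or more of its steps keep within that. For steps of this kind the more reliable ωB97M-V/def2-TZVP puts the reaction energy about 9 kcal/mol lower than B3LYP-D3(BJ)/def2-SVP does, which would make it about -47 kcal/mol for this step. At ωB97M-V/def2-TZVP the median reaction energy for this step's class would be about -52 kcal/mol in place of -43.0 kcal/mol. At ωB97M-V/def2-TZVP the median reaction energy for the loss of carbon dioxide from a 1,3,4-oxathiazol-2-one to a nitrile sulfide would be about +18 kcal/mol in place of +8.6 kcal/mol.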